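`C[Si](C)(C)C[C:7](C)=[O+:2][BH3-:8]`

The carbonyl carbon C7 carries a methyl group and a methylene group, and that methylene group leads on to a silicon atom with three methyl groups; the carbonyl oxygen O2 carries the boron atom B8, which holds three hydrogens, H8 among them: `C[Si](C)(C)C[C:7](C)=[O+:2][BH3-:8]>>C[Si](C)(C)C[C@@H:7](C)[O:2][BH2:8]`. As drawn, from left to right, this step is a hydride shift from boron to carbon in the Lewis adduct of a borane and a carbonyl compound.

In the drawn reactant, C7 is bonded to three atoms: the carbon of the methyl group, the carbon of the methylene group and O2, the last through a double bond. Formal charges stand on the link between the two halves of the adduct, positive on O2 and negative on B8. The silicon atom lies one carbon away from C7, and none of its bonds is among those that form or break. Along the bonds, the way from H8 to C7 runs over B8 and O2, three bonds in all. In this step B8-H8 breaks, H8-C7 forms as the new bond, and C7-O2 drops to a single bond. O2 and B8 stay joined, and a single line connects them on both sides of the arrow. The other two hydrogens remain on B8. The product has lost both formal charges. Its carbon C7 now bears four different groups, namely the former H8, O2, the methyl group and the methylene group, and the drawn product gives this new stereocentre one defined configuration.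

The geometries come from B3LYP-D3(BJ)/def2-SVP; the barriers, electronic energies in the gas phase, count from the reactant at its lowest located minimum. This step's barrier is 17.6 kcal/mol at B3LYP-D3(BJ)/def2-SVP and 17.0 kcal/mol at B3LYP-D3(BJ)/def2-TZVP: it moves by -0.6 kcal/mol. For that change the class's median is -0.8 kcal/mol over 151 steps computed alike; eight of ten lie between -1.3 kcal/mol and -0.3 kcal/mol; this step lies inside that span. For a next step of this class computed alike: add the class's median to the barrier at B3LYP-D3(BJ)/def2-SVP and allow for 0.5 kcal/mol: in eight of ten or more of these steps the sum lay that near the barrier at B3LYP-D3(BJ)/def2-TZVP. For this step too the sum came within the allowance: 16.8 kcal/mol, 0.2 kcal/mol from its barrier at B3LYP-D3(BJ)/def2-TZVP; taken as it is, the barrier at B3LYP-D3(BJ)/def2-SVP misses that at B3LYP-D3(BJ)/def2-TZVP by 0.6 kcal/mol; this step is one of the 151 steps counted.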